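`C1N(C(=O)OC(C)(C)C)CCC(C1)Oc1nc[n:8]c2c1nnn2-c1ccc(cc1)S(C)(=O)=O.c1c([CH2:4][Br:2])ccc(F)c1`

The two bonds on our board are N8-C4 and C4-Br2. Let us write the whole step out with its labels: `C1N(C(=O)OC(C)(C)C)CCC(C1)Oc1nc[n:8]c2c1nnn2-c1ccc(cc1)S(C)(=O)=O.c1c([CH2:4][Br:2])ccc(F)c1>>O=S(C)(=O)c1ccc(-n2nnc3c2[n+:8]([CH2:4]c2ccc(cc2)F)cnc3OC2CCN(CC2)C(OC(C)(C)C)=O)cc1.[Br-:2]`. Reading from left to right, N8-C4 forms and C4-Br2 breaks. What happens here is an SN2 attack on an alkyl halide by a pyridine-type ring nitrogen.

Now we look at what sits around the reacting atoms. N8 lies in a six-membered ring of the substrate. That ring holds a second nitrogen and is fused to a five-membered ring with three nitrogens. N8 is bonded to two carbons: one bears a hydrogen, and the other is a fusion carbon shared with the five-membered ring. That fusion carbon is bonded to the nitrogen carrying a phenyl ring with a methylsulfonyl group. C4 is a methylene carbon, bonded to Br2 and to a fluorophenyl ring. Elsewhere in the substrate, an ether oxygen links the six-membered ring to a piperidine, and the piperidine nitrogen carries a tert-butyl carbamate.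

So we have three questions for the board. How long are the two changing bonds at the saddle point, and what bond orders do they have? Which partner gives up charge there? How large is the barrier?

One definition for the board: the charges and the Wiberg bond orders come from GFN2-xTB. On either side of the saddle point, the calculation finds C4-Br2 measuring 1.96 Å at the reactant end and an N8-C4 distance of 1.49 Å at the path's product end. The optimised structure between them shows lengths of 1.94 Å for N8-C4 and 2.63 Å for C4-Br2 at the transition state. Its bond orders are N8-C4 with a bond order of 0.36 and C4-Br2 with a bond order of 0.42.

In the product, N8 carries a formal positive charge and bromide stands alone as an anion. What do the two partners look like at the transition state? In the calculation, the substrate has given up charge at the saddle point, and the fluorobenzyl bromide has taken up charge at the transition state.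

That leaves the height. Both energies and geometries were produced by OrbMol v2, which is a neural network potential. One convention for the last number: energies are gas-phase electronic energy, counted from the partners' complex, except where stated. For this step we find a 37.1 kcal/mol barrier. The path started from a single starting conformer. The potential was built to copy ωB97M-V/def2-TZVPD.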